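The structures in `F[C:3]([CH:2]=[CH2:8])=[CH2:7].c1cncc(C[CH:6]=[O:9])c1>>F[C:3]1=[CH:2][CH2:8][O:9][C@H:6](Cc2cccnc2)[CH2:7]1` place a fluorine on C3, an inner carbon of the diene, with the methylene end C7 bonded to C3 and the methylene end C8 bonded to C2. In the aldehyde, the carbon C6 carries the oxygen O9 and a methylene group leading to a pyridine ring. Two bonds form, C7-C6 and C8-O9, and a six-membered ring closes. C3-C2 rises to a double bond, while C7-C3, C2-C8 and C6-O9 each drop to a single bond. As drawn, from left to right, this step is a hetero-Diels-Alder reaction of a diene with a heterodienophile.

From the structures, a plain aldehyde should be a poor partner in the absence of a Lewis acid. The forecaster reasoned that the diene carries no group able to raise its reactivity toward the carbonyl. The forecaster judged that the fluorine on C3 would neither speed nor strongly hinder the approach. The pyridine ring should stay a remote spectator. The barrier was expected to lie above that of an all-carbon cycloaddition. The forecaster reasoned that converting two pi bonds into two sigma bonds should release energy. It argued that the strong carbon-oxygen pi bond would shrink the gain against an all-carbon case. The alkyl group on the carbonyl carbon and the lost conjugation of the diene were thought to trim it further.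

For the numbers that follow, energies are given in electronic energy at ωB97M-V/def2-TZVP//B3LYP-D3(BJ)/def2-SVP in the gas phase and a barrier is counted from the separated molecules, unless something else is named. At the exo transition state, the reacting atoms form a ring of six atoms. The calculation arrives at a barrier of 22.9 kcal/mol in electronic energy above the separated molecules at ωB97M-V/def2-TZVP//B3LYP-D3(BJ)/def2-SVP in the gas phase. The blind forecast of 30.0 kcal/mol for the barrier in electronic energy above the separated molecules at ωB97M-V/def2-TZVP//B3LYP-D3(BJ)/def2-SVP in the gas phase proved 7.1 kcal/mol too high.

Other levels applied to the same structures come next. Keeping the structures of the saddle point and of the minima on both sides as B3LYP-D3(BJ)/def2-SVP gave them, the barrier in electronic energy above the separated molecules in the gas phase is 17.4 kcal/mol at B3LYP-D3(BJ)/def2-SVP, 16.1 kcal/mol at B3LYP-D3(BJ)/6-31G(d), 23.3 kcal/mol at M06-2X/def2-TZVP, 23.5 kcal/mol at ωB97X-D/def2-TZVP and 22.9 kcal/mol at ωB97M-V/def2-TZVP. The shifts against the level of the geometries can be taken one at a time. In the first case, set against B3LYP-D3(BJ)/def2-SVP, B3LYP-D3(BJ)/6-31G(d)//B3LYP-D3(BJ)/def2-SVP lowers the barrier, counted from the separated molecules, by 1.3 kcal/mol; both barriers are in electronic energy in the gas phase. In the second, set against B3LYP-D3(BJ)/def2-SVP, M06-2X/def2-TZVP//B3LYP-D3(BJ)/def2-SVP raises the barrier, counted from the separated molecules, by 5.9 kcal/mol; both barriers are in electronic energy in the gas phase. In the third, set against B3LYP-D3(BJ)/def2-SVP, ωB97X-D/def2-TZVP//B3LYP-D3(BJ)/def2-SVP raises the barrier, counted from the separated molecules, by 6.1 kcal/mol; both barriers are in electronic energy in the gas phase.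

The medium is the last thing varied, with one solvent and then with another. Going from the gas phase to a conductor-like polarizable continuum model of acetonitrile at B3LYP-D3(BJ)/def2-SVP, in electronic energy, raises the barrier, counted from the separated molecules, by 2.4 kcal/mol, and going from the gas phase to the SMD (solvation model based on density) continuum model of acetonitrile at B3LYP-D3(BJ)/def2-SVP, in electronic energy, raises the barrier, counted from the separated molecules, by 2.0 kcal/mol. For the second solvent, going from the gas phase to a conductor-like polarizable continuum model of toluene at B3LYP-D3(BJ)/def2-SVP, in electronic energy, raises the barrier, counted from the separated molecules, by 1.3 kcal/mol, and going from the gas phase to the SMD (solvation model based on density) continuum model of toluene at B3LYP-D3(BJ)/def2-SVP, in electronic energy, raises the barrier, counted from the separated molecules, by 1.1 kcal/mol.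

The step leads to the ring `FC1=CCO[C@H](Cc2cccnc2)C1`. The path closes with a -24.6 kcal/mol reaction energy in electronic energy between the minima at the two ends of the path at ωB97M-V/def2-TZVP//B3LYP-D3(BJ)/def2-SVP in the gas phase. The same path shows a -22.2 kcal/mol reaction energy in electronic energy between the minima at the two ends of the path at B3LYP-D3(BJ)/def2-SVP in the gas phase. The step has a -28.9 kcal/mol reaction energy in electronic energy between the separate, relaxed molecules of the two sides at ωB97M-V/def2-TZVP//B3LYP-D3(BJ)/def2-SVP in the gas phase. The blind forecast of -17.0 kcal/mol for the reaction energy in electronic energy between the separate, relaxed molecules of the two sides at ωB97M-V/def2-TZVP//B3LYP-D3(BJ)/def2-SVP in the gas phase proved 11.9 kcal/mol too high.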